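I look at the groups on the reacting atoms in `c1csc(/[CH:6]=[CH:9]/[CH:8]=[CH2:1])c1.CO/[CH:2]=[CH:7]/C#N>>CO[C@@H:2]1[CH2:1][CH:8]=[CH:9][C@@H:6](c2cccs2)[C@H:7]1C#N`. The dienophile `CO/[CH:2]=[CH:7]/C#N` has a methoxy group on C2 and a cyano group on C7. The diene `[CH2:1]=[CH:8]/[CH:9]=[CH:6]/c1cccs1` has a 2-thienyl group on C6. Its other end, C1, is a bare methylene end. C1-C2 forms and C6-C7 forms, so a ring of six carbons closes. C8-C9 rises to a double bond. C1-C8, C9-C6 and C2-C7 each drop to a single bond. The second member is the diene `[CH2:1]=[CH:8]/[CH:9]=[CH:6]/C1CC1`, with a cyclopropyl group in that same place. That is the one change. It sits directly on C6, an atom that gains a bond.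

What does the swap do? The forecaster reasoned that the 2-thienyl group would conjugate directly with the diene and lift its highest occupied orbital. The forecaster judged the cyclopropyl group to be a weaker donor through its bent ring bonds. It thought that the diene would lose some conjugation at C6. It argued that stabilization of the developing charge separation should more than make up for that loss. The forecaster concluded that the 2-thienyl member would have the lower barrier of the two, by a modest amount.

What follows is electronic energy at ωB97M-V/def2-TZVP on geometries from B3LYP-D3(BJ)/def2-SVP in the gas phase, with each barrier counted from the separated molecules, wherever nothing else is named. Each member's transition state is the endo one; the exo paths are not compared here. The blind forecast that the 2-thienyl member would have the lower barrier does not hold: the barrier in electronic energy above the separated molecules at ωB97M-V/def2-TZVP//B3LYP-D3(BJ)/def2-SVP in the gas phase for the 2-thienyl member, 25.2 kcal/mol, is higher than that for the cyclopropyl member, 23.7 kcal/mol. The blind forecast of 1.5 kcal/mol for the gap by which the 2-thienyl member would lie below the other, both barriers taken in electronic energy above the separated molecules at ωB97M-V/def2-TZVP//B3LYP-D3(BJ)/def2-SVP in the gas phase, came out 3.0 kcal/mol too large.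

I now take the cyclopropyl member as my reference. The barrier in electronic energy above the separated molecules at ωB97M-V/def2-TZVP//B3LYP-D3(BJ)/def2-SVP in the gas phase of the 2-thienyl member lies 1.5 kcal/mol above that of the cyclopropyl member.

Next I open each transition state. The change sits on C6. The bond to ask about is C6-C7. C6-C7 at the transition state of the cyclopropyl member, 2.28 Å, is shorter than that bond at the transition state of the 2-thienyl member, 2.42 Å. I go on to the other new bond. C1-C2 at the transition state of the 2-thienyl member, 2.02 Å, is shorter than that bond at the transition state of the cyclopropyl member, 2.17 Å.

I turn from lengths to bonding: by bond order is meant the Wiberg bond order in the IAO basis, at B3LYP-D3(BJ)/def2-SVP. Back to C6-C7. C6-C7 has covered 34% of the way to its product bond order at the transition state of the cyclopropyl member, and C6-C7 has covered 29% of the way to its product bond order at the transition state of the 2-thienyl member. Then C1-C2. The share of its change in bond order that C1-C2 has made at the transition state of the cyclopropyl member, 41%, is smaller than that at the transition state of the 2-thienyl member, 51%. I stay with the 2-thienyl member for a moment. C1-C2 is further along than C6-C7 at the transition state of the 2-thienyl member.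

Where on the path do the two sit? The transition state is early in both members.

Where does the step end? The reaction energy in electronic energy between the separate, relaxed molecules of the two sides at ωB97M-V/def2-TZVP//B3LYP-D3(BJ)/def2-SVP in the gas phase for the 2-thienyl member, -36.4 kcal/mol, is higher than that for the cyclopropyl member, -39.7 kcal/mol.

I make one more comparison of the two barriers. The barrier in electronic energy above the separated molecules at B3LYP-D3(BJ)/def2-SVP in the gas phase for the cyclopropyl member, 18.3 kcal/mol, and that for the 2-thienyl member, 19.2 kcal/mol, are about the same.

Does the barrier go with the C6-C7 distance at the transition state?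

In this pair the lower barrier in electronic energy above the separated molecules at ωB97M-V/def2-TZVP//B3LYP-D3(BJ)/def2-SVP in the gas phase goes with the shorter C6-C7 distance at the transition state.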